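Which bonds have to be broken and which have to be made on the way across `C[C:7]1(C)[CH:5]=[CH:3][CH:1]=[C:2](Cl)[S:8]1>>C[C:7](C)=[CH:5]/[CH:3]=[CH:1]\[C:2](Cl)=[S:8]`? S8-C7 breaks, and it is the one bond the drawing loses outright. S8-C2 rises to a double bond, C7-C5 rises to a double bond and C3-C1 rises to a double bond. C5-C3 drops to a single bond and C1-C2 drops to a single bond. Check the ends of the broken bond: C7 carries two methyl groups, and C2, the other ring neighbour of S8, carries the chlorine. The ring as drawn has six atoms, and the right-hand side has none. The step drawn here, read from left to right, is a six-electron ring opening of a 2H-thiopyran, in which the bond from sulfur to the saturated ring carbon breaks, to an open-chain thiocarbonyl compound with a cis middle double bond.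

The drawing gives the connections and stops there. What still has to be known? How high is the saddle point between these two minima? How far apart in energy do the reactant and the product lie? And how much does each answer depend on the level of theory? These questions need a calculation, and a sceptic wants its terms stated. The saddle point and the minima on both sides were optimised at B3LYP-D3(BJ)/def2-SVP, and each other level named below is a single point on those geometries. Unless the sentence names something else, read every energy as electronic energy at B3LYP-D3(BJ)/def2-SVP in the gas phase and every barrier as measured from the reactant at its lowest located minimum.

Start with the level of the geometries. For the saddle point the calculation gives a 21.1 kcal/mol barrier at B3LYP-D3(BJ)/def2-SVP in the gas phase, in electronic energy, above the reactant at its lowest located minimum. The other end of the path comes with a 7.2 kcal/mol reaction energy at B3LYP-D3(BJ)/def2-SVP in the gas phase, in electronic energy, between the reactant and the product, each at its lowest located minimum.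

A single number invites the next question: what becomes of it at another level? Change one thing at a time. Begin by changing the functional and keeping the basis set. The saddle point now carries a 25.0 kcal/mol barrier at PBE0-D3(BJ)/def2-SVP//B3LYP-D3(BJ)/def2-SVP in the gas phase, in electronic energy, above the reactant at its lowest located minimum. What of the product end? Here the calculation reports a 12.1 kcal/mol reaction energy at PBE0-D3(BJ)/def2-SVP//B3LYP-D3(BJ)/def2-SVP in the gas phase, in electronic energy, between the reactant and the product, each at its lowest located minimum. How large is the shift in the barrier? Going from B3LYP-D3(BJ)/def2-SVP to PBE0-D3(BJ)/def2-SVP//B3LYP-D3(BJ)/def2-SVP, in electronic energy in the gas phase, raises the barrier, counted from the reactant at its lowest located minimum, by 3.9 kcal/mol.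

Last, keep that functional and change the basis set. This brings a 26.3 kcal/mol barrier at PBE0-D3(BJ)/def2-TZVP//B3LYP-D3(BJ)/def2-SVP in the gas phase, in electronic energy, above the reactant at its lowest located minimum. The product end now shows a 13.1 kcal/mol reaction energy at PBE0-D3(BJ)/def2-TZVP//B3LYP-D3(BJ)/def2-SVP in the gas phase, in electronic energy, between the reactant and the product, each at its lowest located minimum. And the distance from the starting level? Going from B3LYP-D3(BJ)/def2-SVP to PBE0-D3(BJ)/def2-TZVP//B3LYP-D3(BJ)/def2-SVP, in electronic energy in the gas phase, raises the barrier, counted from the reactant at its lowest located minimum, by 5.2 kcal/mol.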